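The bonds to be made and broken in `CC(=O)[C:7]1=[CH:8][CH2:13][CH2:3][CH:6]=[C:11]1C.N#C/[CH:4]=[CH:1]\C#N>>CC(=O)[c:7]1[cH:8][cH:13][cH:3][cH:6][c:11]1C.N#C[CH2:4][CH2:1]C#N` are these: H13-C4 and H3-C1 form, H13-C13 and C3-H3 break. As drawn, from left to right, this step is a transfer of two hydrogens from a dihydroarene to an alkene, drawn as one step.

What exactly is being moved, and from where? The six-membered ring of `CC(=O)[C:7]1=[CH:8][CH2:13][CH2:3][CH:6]=[C:11]1C` carries an acetyl group on C7 and a methyl group on C11, and its neighbouring ring carbons C13 and C3 each give up one hydrogen. The alkene `N#C/[CH:4]=[CH:1]\C#N` has a cyano group on each of C4 and C1. H13 goes to C4, H3 goes to C1, and C4-C1 drops to a single bond.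

A sceptic then asks what a barrier for this step is worth. The saddle point and the minima on both sides were optimised at B3LYP-D3(BJ)/def2-SVP in gas phase, and every other level here is a single point on those geometries. How high is the barrier at the geometry's own level? What does each other level put in its place? How far apart do those numbers lie?

What follows is electronic energy at B3LYP-D3(BJ)/def2-SVP in the gas phase, with each barrier counted from the separated molecules, wherever nothing else is named. The geometry's own level gives a 19.1 kcal/mol barrier in electronic energy above the separated molecules at B3LYP-D3(BJ)/def2-SVP in the gas phase. Keeping the basis set and changing the functional, the same saddle point has a 16.2 kcal/mol barrier in electronic energy above the separated molecules at PBE0-D3(BJ)/def2-SVP//B3LYP-D3(BJ)/def2-SVP in the gas phase. Turning to the two remaining levels, the calculation brings a 30.1 kcal/mol barrier in electronic energy above the separated molecules at ωB97M-V/def2-TZVP//B3LYP-D3(BJ)/def2-SVP in the gas phase. The last of them assigns a 27.4 kcal/mol barrier in electronic energy above the separated molecules at ωB97X-D/def2-TZVP//B3LYP-D3(BJ)/def2-SVP in the gas phase.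

What of the two ends of the step, where the saddle point plays no part? The geometry's own level yields a reaction energy that comes to -38.7 kcal/mol in electronic energy between the separate, relaxed molecules of the two sides at B3LYP-D3(BJ)/def2-SVP in the gas phase. Next comes a reaction energy that comes to -39.9 kcal/mol in electronic energy between the separate, relaxed molecules of the two sides at PBE0-D3(BJ)/def2-SVP//B3LYP-D3(BJ)/def2-SVP in the gas phase. The two remaining levels bring a reaction energy that comes to -39.2 kcal/mol in electronic energy between the separate, relaxed molecules of the two sides at ωB97M-V/def2-TZVP//B3LYP-D3(BJ)/def2-SVP in the gas phase, and then a reaction energy that comes to -39.3 kcal/mol in electronic energy between the separate, relaxed molecules of the two sides at ωB97X-D/def2-TZVP//B3LYP-D3(BJ)/def2-SVP in the gas phase.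

One question is left: how large is each shift of the barrier, level by level, and in which direction? In electronic energy in the gas phase, the change from B3LYP-D3(BJ)/def2-SVP to PBE0-D3(BJ)/def2-SVP//B3LYP-D3(BJ)/def2-SVP lowers the barrier, counted from the separated molecules, by 2.9 kcal/mol. For the next level, in electronic energy in the gas phase, the change from B3LYP-D3(BJ)/def2-SVP to ωB97M-V/def2-TZVP//B3LYP-D3(BJ)/def2-SVP raises the barrier, counted from the separated molecules, by 11.0 kcal/mol. And for the remaining one, in electronic energy in the gas phase, the change from B3LYP-D3(BJ)/def2-SVP to ωB97X-D/def2-TZVP//B3LYP-D3(BJ)/def2-SVP raises the barrier, counted from the separated molecules, by 8.3 kcal/mol.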